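A: How far does one methoxy group, moved around an aryl ring, reach into a rearrangement at the nitrogen that carries this ring?

B: Draw the reaction for me.

A: The 4-methoxyphenyl member is `COc1ccc([N@@+:6](C)([CH2:8][C:5]#[CH:3])[O-:7])cc1>>COc1ccc([N:6](C)[O:7][CH:3]=[C:5]=[CH2:8])cc1`. The 2-methoxyphenyl member starts from `[CH:3]#[C:5][CH2:8][N@+:6](C)([O-:7])c1ccccc1OC` and reacts at the same atoms. In both, O7 and C8 sit on N6, which bears the formal positive charge, and C5 joins C8 to the alkyne end C3. C3-O7 forms and C8-N6 breaks in the same step, and N6 keeps O7.

B: Where does the change sit?

A: In the group on N6, the atom at which C8-N6 breaks. The 2-methoxyphenyl member has its methoxy group next to the ring carbon bound to N6, and the 4-methoxyphenyl member has it opposite that carbon. The methoxy group stands on neither of the bonds drawn as forming or breaking.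

B: Two questions, then. Does the barrier shift between the members, and do the two bonds differ at the transition state?

A: Energy comes first: what follows is electronic energy at ωB97M-V/def2-TZVP on geometries from B3LYP-D3(BJ)/def2-SVP in the gas phase, with each barrier counted from the reactant at its lowest located minimum, wherever nothing else is named. In the calculation, going from the 2-methoxyphenyl member to the 4-methoxyphenyl member raises the barrier in electronic energy above the reactant at its lowest located minimum at ωB97M-V/def2-TZVP//B3LYP-D3(BJ)/def2-SVP in the gas phase by 1.2 kcal/mol, from 22.3 kcal/mol to 23.5 kcal/mol.

B: Start at N6. How does C8-N6 stand at each saddle point?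

A: By bond order is meant the Wiberg bond order in the IAO basis, at B3LYP-D3(BJ)/def2-SVP. The saddle points show C3-O7 at 2.45 Å and C8-N6 at 2.07 Å at the transition state of the 2-methoxyphenyl member and C3-O7 at 2.51 Å and C8-N6 at 2.09 Å at the transition state of the 4-methoxyphenyl member. The two members are about the same in the C8-N6 distance, the mean share of their change in bond order that the two forming and breaking bonds have made and the synchronicity, all at the transition state.

B: And the bond forming at the alkyne end, C3-O7?

A: C3-O7 at the transition state of the 2-methoxyphenyl member, 2.45 Å, is shorter than that bond at the transition state of the 4-methoxyphenyl member, 2.51 Å.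

B: Inside each member, which of the two bonds has come further?

A: At the transition state of the 2-methoxyphenyl member, C8-N6 is further along than C3-O7, and at the transition state of the 4-methoxyphenyl member, C3-O7 is less advanced than C8-N6.

B: How far along the path do the transition states stand?

A: The transition state is early in both members.

B: Where does the step end?

A: The triple bond of the reactant has become a chain of two double bonds across C3, C5 and C8. In the computed energies, the reaction energy in electronic energy between the reactant and the product, each at its lowest located minimum at ωB97M-V/def2-TZVP//B3LYP-D3(BJ)/def2-SVP in the gas phase for the 4-methoxyphenyl member, -16.5 kcal/mol, is higher than that for the 2-methoxyphenyl member, -17.9 kcal/mol.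

B: And the barriers on the geometries' own method?

A: There the calculation has it that the barrier in electronic energy above the reactant at its lowest located minimum at B3LYP-D3(BJ)/def2-SVP in the gas phase for the 2-methoxyphenyl member, 12.4 kcal/mol, and that for the 4-methoxyphenyl member, 13.1 kcal/mol, are about the same.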